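Bonds to make and break in `COC(=O)[c:9]1c(=O)o[cH:7][cH:2][cH:4]1.c1cc([CH:5]=[CH2:3])cs1>>COC(=O)[C@@:9]12C(=O)O[C@@H:7]([CH:2]=[CH:4]1)[CH2:3][C@H:5]2c1ccsc1`: C9-C5 and C7-C3 are new, and no pair of atoms comes apart in the drawing. The step drawn here, read from left to right, is a Diels-Alder reaction of a 2-pyrone with an alkene. Notes on the left side, pyrone to start with: a six-membered ring of five carbons and one oxygen, with a carbonyl carbon inside the ring next to that oxygen. Its diene runs through C9, C4, C2 and C7, with double bonds at C9-C4 and C2-C7. C9 carries a methyl ester and stands next to the ring carbonyl. C7 carries one hydrogen and stands next to the ring oxygen. The alkene is a vinylthiophene. C5 is its substituted end, with one hydrogen and the thiophene ring, attached through a ring carbon one removed from sulfur. C3 is the unsubstituted methylene end. The right side is one molecule, a bicycle with C9 and C7 as bridgeheads. Three bridges of two atoms each join them: C4 and C2, C5 and C3, and the carbonyl carbon with the ring oxygen. C5-C3 drops to a single bond, C9-C4 and C2-C7 drop to single bonds as well, and C4-C2 rises to a double bond. The pairing puts the ester-bearing C9 on the thiophene-bearing C5, and the methylene C3 on C7, the carbon with the ring oxygen. C9 is now a quaternary carbon. C9, C7 and C5 are stereocentres in the product as drawn. The class is one in which two molecules become one; the two reaction energies told here are taken between the separate, relaxed molecules of the two sides, as the product side's energy less the reactant side's; everything here is at B3LYP-D3(BJ)/def2-SVP in the gas phase, the geometries and harmonic frequencies too. In electronic energy the reaction energy is -24.6 kcal/mol, with zero-point energy -20.3 kcal/mol: this step's correction comes to +4.3 kcal/mol. The correction is a change in zero-point energy, the energy that every vibration keeps even at absolute zero: where two molecules join, part of their translation and rotation turns into new vibrations, which add to the product side's zero-point energy. Over 22,029 computed steps of every class in which two molecules become one (up to 28 non-hydrogen atoms), +4.5 kcal/mol is the median correction, and from +3.4 kcal/mol to +5.6 kcal/mol lie four in five; where no class is known, add 4.5 kcal/mol to the electronic reaction energy and keep a margin of 1.1 kcal/mol. That margin comes from the classes counted, most of them cycloadditions, and holds less often outside them. +4.5 kcal/mol is the median correction of 317 counted steps of this one class; four in five of them lie from +4.1 kcal/mol to +4.9 kcal/mol; this step lies inside that range. To estimate the reaction energy with zero-point energy of a further step of this class, add 4.5 kcal/mol to its electronic reaction energy and allow 0.4 kcal/mol, as far as that range reaches from the median; such a margin covers the correction alone and says nothing of how accurate either reaction energy is. On this step, by the count of molecules alone, -24.6 kcal/mol plus 4.5 kcal/mol gives -20.1 kcal/mol, 0.2 kcal/mol from the computed -20.3 kcal/mol: inside the count's margin of 1.1 kcal/mol. By the class's rule the estimate is -24.6 kcal/mol plus 4.5 kcal/mol, or -20.1 kcal/mol: a gap of 0.2 kcal/mol to the computed -20.3 kcal/mol, inside that rule's margin of 0.4 kcal/mol; of the two rules neither lands nearer.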